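`CS[C:5]([O:7][CH2:4][C:3](C1CC1)=[CH2:8])=[S:2]`

What is "the barrier" of the step below, and how many numbers can be quoted for one and the same saddle point?

The ring of atoms in which the bonds change runs through S2, C5, O7, C4, C3 and C8 in the reaction as drawn, `CS[C:5]([O:7][CH2:4][C:3](C1CC1)=[CH2:8])=[S:2]>>CS[C:5](=[O:7])[S:2][CH2:8][C:3](C1CC1)=[CH2:4]`. This ring counts six atoms, and at the saddle point it is a chair. C5 carries the methylthio group and a double bond to S2; O7 ties C5 to C4; C3 carries the cyclopropyl ring and a double bond to C8. Across the ring, S2-C8 forms and O7-C4 breaks. C5-O7 rises to a double bond and S2-C5 drops to a single bond; C4-C3 rises to a double bond and C3-C8 drops to a single bond.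

As drawn, from left to right, this step is a concerted [3,3] rearrangement of an O-allylic thiono compound to the S-allylic thiolo compound.

Three things stay open. How high does the saddle point stand over the reactant? Which kind of energy is meant by that height? From which point is it counted?

Unless something else is named, an energy here is an electronic energy at ωB97M-V/def2-TZVP on geometries from B3LYP-D3(BJ)/def2-SVP in the gas phase, and a barrier is counted from the reactant at its lowest located minimum. The calculation finds a barrier of 29.7 kcal/mol in electronic energy above the reactant at its lowest located minimum at ωB97M-V/def2-TZVP//B3LYP-D3(BJ)/def2-SVP in the gas phase.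

The next kind of energy brings in the zero-point vibrations, and the step then has a barrier of 28.3 kcal/mol in electronic energy with zero-point energy above the reactant at its lowest located minimum at ωB97M-V/def2-TZVP//B3LYP-D3(BJ)/def2-SVP in the gas phase. For enthalpy the step has a barrier of 28.0 kcal/mol in enthalpy above the reactant at its lowest located minimum at ωB97M-V/def2-TZVP//B3LYP-D3(BJ)/def2-SVP in the gas phase. Going from electronic energy to enthalpy at B3LYP-D3(BJ)/def2-SVP in the gas phase lowers the barrier, counted from the reactant at its lowest located minimum, by 1.7 kcal/mol.

The free energy of activation is the Gibbs energy of the transition state minus that of the reactant, each at a chosen temperature and standard state. Its first form comes to a barrier of 29.2 kcal/mol in free energy (harmonic, 1 atm) above the reactant at its lowest located minimum at ωB97M-V/def2-TZVP//B3LYP-D3(BJ)/def2-SVP in the gas phase. The low modes are the next thing to treat, and the step then has a barrier of 28.9 kcal/mol in free energy (low modes after Grimme, 1 atm) above the reactant at its lowest located minimum at ωB97M-V/def2-TZVP//B3LYP-D3(BJ)/def2-SVP in the gas phase. Going from electronic energy to free energy (low modes after Grimme, 1 atm) at B3LYP-D3(BJ)/def2-SVP in the gas phase moves the barrier, counted from the reactant at its lowest located minimum, by 0.8 kcal/mol, which counts as about the same. The standard state comes last, and for the harmonic form the step has a barrier of 29.2 kcal/mol in free energy (harmonic, 1 M) above the reactant at its lowest located minimum at ωB97M-V/def2-TZVP//B3LYP-D3(BJ)/def2-SVP in the gas phase. For the low-mode form it has a barrier of 28.9 kcal/mol in free energy (low modes after Grimme, 1 M) above the reactant at its lowest located minimum at ωB97M-V/def2-TZVP//B3LYP-D3(BJ)/def2-SVP in the gas phase.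

From where is the count taken? Every barrier so far starts from the reactant at its lowest located minimum. The minimum at the reactant end of the path is a starting point of its own, and from it the step has a barrier of 25.6 kcal/mol in electronic energy above the minimum at the reactant end of the path at ωB97M-V/def2-TZVP//B3LYP-D3(BJ)/def2-SVP in the gas phase.

Where does the step lead? The path ends with a -9.0 kcal/mol reaction energy in electronic energy between the minima at the two ends of the path at ωB97M-V/def2-TZVP//B3LYP-D3(BJ)/def2-SVP in the gas phase. The path also shows a -7.8 kcal/mol reaction energy in electronic energy between the minima at the two ends of the path at B3LYP-D3(BJ)/def2-SVP in the gas phase.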